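`C/[N+:5]([O-:4])=[CH:9]/C1CC1.C/[CH:3]=[CH:7]\C=O`

The ring to watch exists at the saddle point: five reacting atoms, O4, N5, C9, C7 and C3, labelled in the reaction as drawn, `C/[N+:5]([O-:4])=[CH:9]/C1CC1.C/[CH:3]=[CH:7]\C=O>>C[N:5]1[O:4][C@@H:3](C)[C@@H:7](C=O)[C@@H:9]1C1CC1`. As drawn, from left to right, this step is a 1,3-dipolar cycloaddition of a nitrone to an alkene. On the left, N5 carries a methyl group and O4, and it is double-bonded to C9, which bears the cyclopropyl group. In the other molecule, C3 bears a methyl group, C7 bears the formyl group, and these two carbons share a double bond. Two bonds form, C9-C7 and O4-C3. C9-N5 drops to a single bond, and so does C7-C3.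

Which structure is under discussion? The saddle point is endo, with formyl as the reference group, and s-cis. Where do its coordinates come from? The saddle point and the minima on both sides were optimised at B3LYP-D3(BJ)/def2-SVP, and every other level named below is a single point on those structures. Two questions stay open. How high is the barrier at the level of the optimisation, and what does each further level give for the barrier and the reaction energy?

The setting, unless another is named: electronic energy, B3LYP-D3(BJ)/def2-SVP, the gas phase, with a barrier measured from the separated molecules. The calculation arrives at a barrier of 2.7 kcal/mol at B3LYP-D3(BJ)/def2-SVP in the gas phase, in electronic energy, above the separated molecules. The step from one side to the other comes to a reaction energy of -26.8 kcal/mol at B3LYP-D3(BJ)/def2-SVP in the gas phase, in electronic energy, between the separate, relaxed molecules of the two sides.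

What happens to these numbers when the basis set is the one change? The saddle point then stands at a barrier of 8.5 kcal/mol at B3LYP-D3(BJ)/def2-TZVP//B3LYP-D3(BJ)/def2-SVP in the gas phase, in electronic energy, above the separated molecules. The step comes to a reaction energy of -20.9 kcal/mol at B3LYP-D3(BJ)/def2-TZVP//B3LYP-D3(BJ)/def2-SVP in the gas phase, in electronic energy, between the separate, relaxed molecules of the two sides. Going from B3LYP-D3(BJ)/def2-SVP to B3LYP-D3(BJ)/def2-TZVP//B3LYP-D3(BJ)/def2-SVP, in electronic energy in the gas phase, raises the barrier, counted from the separated molecules, by 5.8 kcal/mol.

Now a different functional, taken with two basis sets in turn. The first of these gives a barrier of 3.9 kcal/mol at ωB97X-D/def2-SVP//B3LYP-D3(BJ)/def2-SVP in the gas phase, in electronic energy, above the separated molecules, and the step is a reaction energy of -34.8 kcal/mol at ωB97X-D/def2-SVP//B3LYP-D3(BJ)/def2-SVP in the gas phase, in electronic energy, between the separate, relaxed molecules of the two sides. Going from B3LYP-D3(BJ)/def2-SVP to ωB97X-D/def2-SVP//B3LYP-D3(BJ)/def2-SVP, in electronic energy in the gas phase, raises the barrier, counted from the separated molecules, by 1.2 kcal/mol. The second gives a barrier of 7.5 kcal/mol at ωB97X-D/6-311+G(d,p)//B3LYP-D3(BJ)/def2-SVP in the gas phase, in electronic energy, above the separated molecules, and the step is a reaction energy of -31.4 kcal/mol at ωB97X-D/6-311+G(d,p)//B3LYP-D3(BJ)/def2-SVP in the gas phase, in electronic energy, between the separate, relaxed molecules of the two sides. Going from B3LYP-D3(BJ)/def2-SVP to ωB97X-D/6-311+G(d,p)//B3LYP-D3(BJ)/def2-SVP, in electronic energy in the gas phase, raises the barrier, counted from the separated molecules, by 4.8 kcal/mol.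

Another functional remains to be asked. Next comes a barrier of 6.6 kcal/mol at ωB97M-V/def2-TZVP//B3LYP-D3(BJ)/def2-SVP in the gas phase, in electronic energy, above the separated molecules, with a reaction energy of -33.8 kcal/mol at ωB97M-V/def2-TZVP//B3LYP-D3(BJ)/def2-SVP in the gas phase, in electronic energy, between the separate, relaxed molecules of the two sides for the step. Going from B3LYP-D3(BJ)/def2-SVP to ωB97M-V/def2-TZVP//B3LYP-D3(BJ)/def2-SVP, in electronic energy in the gas phase, raises the barrier, counted from the separated molecules, by 3.9 kcal/mol.

The final level needs two zeros, and the reaction energy and the shift can be settled beforehand. The step comes to a reaction energy of -34.0 kcal/mol at PBE0-D3(BJ)/def2-SVP//B3LYP-D3(BJ)/def2-SVP in the gas phase, in electronic energy, between the separate, relaxed molecules of the two sides. Going from B3LYP-D3(BJ)/def2-SVP to PBE0-D3(BJ)/def2-SVP//B3LYP-D3(BJ)/def2-SVP, in electronic energy in the gas phase, lowers the barrier, counted from the separated molecules, by 1.7 kcal/mol. Which barrier belongs to each zero? The saddle point carries a barrier of 1.0 kcal/mol at PBE0-D3(BJ)/def2-SVP//B3LYP-D3(BJ)/def2-SVP in the gas phase, in electronic energy, above the separated molecules, and also a barrier of 10.9 kcal/mol at PBE0-D3(BJ)/def2-SVP//B3LYP-D3(BJ)/def2-SVP in the gas phase, in electronic energy, above the complex of the two partners. One caution: in a basis of this size each partner borrows the other's basis functions once the two are close, which lowers the complex and the transition state by a few kcal/mol against the separated molecules (basis-set superposition).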